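`C[C:6]1=[CH:7][C@@H:5](Cc2ccccc2)[O:1]1>>C[C:6](/[CH:7]=[CH:5]/Cc1ccccc1)=[O:1]`

`C[C:6]1=[CH:7][C@@H:5](c2ccncc2)[O:1]1>>C[C:6](/[CH:7]=[CH:5]/c1ccncc1)=[O:1]`

The two reactions drawn here belong to one class: read from left to right, each is a four-electron ring opening of a 2H-oxete.

Both reactions start from a four-membered ring of O1, C6, C7 and C5, with single bonds O1-C6, C7-C5 and O1-C5 and a double bond C6-C7. In both, C6 carries a methyl group, C7 carries one hydrogen, and C5 carries one hydrogen and is a stereocentre as drawn. The bond O1-C5 breaks and the ring opens; no bond forms between atoms that were unbonded in the ring. In the same step O1-C6 rises to a double bond, C7-C5 rises to a double bond and C6-C7 drops to a single bond. The one group that is changed stands on C5, an atom of the bond that breaks. In the benzyl member that group is a methylene carrying a phenyl ring, and this methylene carbon lies between the ring and C5. In the 4-pyridyl member a pyridine ring is bonded directly to C5 through the ring carbon opposite its nitrogen. The products are open-chain methyl ketones with C6 as the carbonyl carbon and O1 as its oxygen. Across the C7-C5 double bond the acetyl group and the changed group stand trans: the benzyl member gives `CC(=O)/C=C/Cc1ccccc1` and the 4-pyridyl member gives `CC(=O)/C=C/c1ccncc1`.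

The energies at both levels rest on the geometries optimised at B3LYP-D3(BJ)/def2-SVP; a barrier means, for both members, the height above the reactant at its lowest located minimum; electronic energy and the gas phase hold for every barrier here; a gap is called only where it is larger than 1.0 kcal/mol. For the benzyl member the barrier at B3LYP/def2-SVP is 25.6 kcal/mol, for the 4-pyridyl member it is 20.0 kcal/mol; between the two lies a gap of 5.6 kcal/mol, the 4-pyridyl member being the lower. At B3LYP-D3(BJ)/def2-SVP the calculation gives 25.1 kcal/mol for the benzyl member and 19.9 kcal/mol for the 4-pyridyl member; the gap is 5.2 kcal/mol, and the lower barrier is the 4-pyridyl member's. Set against B3LYP/def2-SVP, B3LYP-D3(BJ)/def2-SVP moves the benzyl member's barrier by -0.5 kcal/mol and the 4-pyridyl member's by -0.1 kcal/mol; with its sign, as the 4-pyridyl member's barrier less the benzyl member's, the gap reads -5.6 kcal/mol and then -5.2 kcal/mol: a move of 0.4 kcal/mol. Taking the counted pairs of the class together, 368 pairs of 264 reactions, the same change of level moves a barrier by 0.5 kcal/mol in the median and a pair's gap by 0.2 kcal/mol, sizes without sign; eight of ten gaps move by 0.4 kcal/mol or less; among the 294 pairs with a called gap at B3LYP/def2-SVP the order is the same at B3LYP-D3(BJ)/def2-SVP for 290, the other way round for none and too close to call for 4; this pair is one of those counted. When a further pair of the class is taken up, carry the gap over from B3LYP/def2-SVP to B3LYP-D3(BJ)/def2-SVP unchanged and allow 0.4 kcal/mol, which covers eight cases of ten; a single barrier is another matter: its median move, 0.5 kcal/mol, is at least twice the gap's, 0.2 kcal/mol; these numbers are on the change of level alone, not on how true either level is. The gap of this pair moves by 0.4 kcal/mol, which lies within the 0.4 kcal/mol of eight in ten; and the order stands: the lower barrier is the 4-pyridyl member's at B3LYP/def2-SVP and at B3LYP-D3(BJ)/def2-SVP.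

How often such an estimate holds was counted on some computed cases of the class; for further cases it may hold less often.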